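I start with the groups on the reacting atoms. In `c1ccc([N+:9](=[CH2:6])[O-:1])cc1` a phenyl ring sits on N9, which carries a formal positive charge. O1 sits on that same nitrogen with a formal negative charge, and C6 is a methylene end joined to N9 by a double bond. In `FC(F)(F)[CH:4]=[CH2:5]` a trifluoromethyl group sits on C4, and C5 is the methylene end of the double bond. The drawn product is `FC(F)(F)[C@@H:4]1[O:1][N:9](c2ccccc2)[CH2:6][CH2:5]1`. I compare the two sides now. Two bonds form, C6-C5 and O1-C4. In the product O1 sits on C4, which keeps the trifluoromethyl group, and C6 is joined to C5. C6-N9 drops to a single bond. C5-C4 drops to a single bond too. The product holds a five-membered ring of O1, N9, C6, C5 and C4.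

As drawn, from left to right, this step is a 1,3-dipolar cycloaddition of a nitrone to an alkene.

At the saddle point the reacting atoms form a ring of five atoms, and the shape is endo, with the trifluoromethyl group as the reference group. That saddle point and the minima on both sides were optimised at B3LYP-D3(BJ)/def2-SVP. Three questions are open for me. How high is the barrier? What does the whole step give in energy? How far do those numbers differ from level to level?

I take the geometry's own level to begin with. Unless something else is named, barriers are counted from the separated molecules and given in electronic energy, in the gas phase, at B3LYP-D3(BJ)/def2-SVP. The calculation gives a barrier of 0.8 kcal/mol above the separated molecules, in electronic energy at B3LYP-D3(BJ)/def2-SVP in the gas phase. For the whole step it has a reaction energy of -38.5 kcal/mol between the separate, relaxed molecules of the two sides, in electronic energy at B3LYP-D3(BJ)/def2-SVP in the gas phase.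

Now I keep those structures and change the level. Each further level is a single point on them. I take PBE0-D3(BJ)/def2-TZVP next. This single point yields a barrier of 5.1 kcal/mol above the separated molecules, in electronic energy at PBE0-D3(BJ)/def2-TZVP//B3LYP-D3(BJ)/def2-SVP in the gas phase. For the whole step it yields a reaction energy of -38.7 kcal/mol between the separate, relaxed molecules of the two sides, in electronic energy at PBE0-D3(BJ)/def2-TZVP//B3LYP-D3(BJ)/def2-SVP in the gas phase. I note the shift and move on. Going from B3LYP-D3(BJ)/def2-SVP to PBE0-D3(BJ)/def2-TZVP//B3LYP-D3(BJ)/def2-SVP, in electronic energy in the gas phase, raises the barrier, counted from the separated molecules, by 4.3 kcal/mol.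

Then comes ωB97X-D/def2-SVP. Here the step has a barrier of 3.9 kcal/mol above the separated molecules, in electronic energy at ωB97X-D/def2-SVP//B3LYP-D3(BJ)/def2-SVP in the gas phase. Its energy for the whole step is a reaction energy of -45.1 kcal/mol between the separate, relaxed molecules of the two sides, in electronic energy at ωB97X-D/def2-SVP//B3LYP-D3(BJ)/def2-SVP in the gas phase. Again I write down the shift. Going from B3LYP-D3(BJ)/def2-SVP to ωB97X-D/def2-SVP//B3LYP-D3(BJ)/def2-SVP, in electronic energy in the gas phase, raises the barrier, counted from the separated molecules, by 3.1 kcal/mol.

One thing remains, and I go back to the geometry's own level for it. The two partners also form a complex. How high is the saddle point when I start from there? I write down a barrier of 7.6 kcal/mol above the complex of the two partners, in electronic energy at B3LYP-D3(BJ)/def2-SVP in the gas phase. Counted from the complex of the two partners the barrier in electronic energy at B3LYP-D3(BJ)/def2-SVP in the gas phase is 6.8 kcal/mol higher than counted from the separated molecules. The depth of the complex is no sharp number here: in a double-zeta basis close partners borrow each other's basis functions, and that lowers both the complex and the transition state by a few kcal/mol against the separated molecules.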